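For the step `Brc1ccc([S@+:7]([CH2-:1])[CH2:9][CH3:3])cc1>>Brc1ccc([S:7][CH3:1])cc1.[CH2:9]=[CH2:3]`, with H3-C1 to be made and H3-C3 and C9-S7 to be broken, what stands on each side and what sits at the reacting atoms?

As drawn, from left to right, this step is an alpha',beta elimination of a free sulfonium ylide over five centres, the ylide carbon taking the beta hydrogen, giving an alkene and a sulfide.

The left side is one molecule, `[CH2-:1][S@+:7]([CH2:9][CH3:3])c1ccc(Br)cc1`. S7 carries a formal positive charge and three carbon partners: a para-bromophenyl ring, an ethyl group bound through C9, and C1. S7 is drawn with a defined configuration. C1 is a methylene carbon with a formal negative charge, and S7 is its one partner other than hydrogen. C9 is the methylene carbon of the ethyl group, and C3 is its methyl end, with H3 as one of three hydrogens. The right side holds two neutral molecules. One is `[CH3:1][S:7]c1ccc(Br)cc1`, a sulfide in which S7 has two partners, the para-bromophenyl ring and C1, and is no longer a stereocentre. H3 passes from C3 to C1, which makes C1 a methyl carbon. The other is `[CH2:9]=[CH2:3]`, ethylene, made of C9 and C3, and C3-C9 rises to a double bond.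

A reaction energy is the difference between the separate, relaxed molecules of the two sides; electronic energies in the gas phase are used throughout; the geometries come from B3LYP-D3(BJ)/def2-SVP and stay the same at both levels. From B3LYP-D3(BJ)/def2-SVP to B3LYP-D3(BJ)/def2-TZVP this step's reaction energy goes from -29.8 kcal/mol to -27.3 kcal/mol, a shift of +2.5 kcal/mol. Over 62 counted steps of this class, the shift has its median at +1.6 kcal/mol; +0.6 kcal/mol to +2.6 kcal/mol holds eight of ten; not among those counted, this step lies inside that span. As to a further step of the class, add 1.6 kcal/mol to its reaction energy at B3LYP-D3(BJ)/def2-SVP to estimate the one at B3LYP-D3(BJ)/def2-TZVP, usually to within 1.0 kcal/mol, as far as that span reaches from the median; such a margin covers the move from one level to the other and says nothing of the error left at the second; a margin of more than half the median (1.0 kcal/mol on 1.6 kcal/mol) leaves the sign of the shift settled in eight cases of ten and its size open between +0.6 kcal/mol and +2.6 kcal/mol: what carries over is which way, not how far. On this step: -29.8 kcal/mol plus 1.6 kcal/mol gives -28.2 kcal/mol; the calculation at B3LYP-D3(BJ)/def2-TZVP has -27.3 kcal/mol, 0.9 kcal/mol away, inside the margin; if the 1.6 kcal/mol is left out, the gap comes to 2.5 kcal/mol.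

How often such an estimate holds was counted on some computed cases of the class; for further cases it may hold less often.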